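The bonds we have to make stand in this drawing, `[CH:9]#[N+:7][CH2-:6].C[C:4](C)=[N:3]c1ccoc1>>C[C:4]1(C)[CH:9]=[N:7][CH2:6][N:3]1c1ccoc1`: C9-C4 forms and C6-N3 forms. No bond is drawn as breaking, while C4-N3 drops to a single bond and C9-N7 drops from a triple to a double bond. On the left, C9 carries one hydrogen and C6 is the methylene end, with the formal positive charge on N7 between them. In the partner, C4 bears two methyl groups and N3 bears the furan ring. The product ring has five atoms, and walking round it we meet C4, C9, N7, C6 and N3.

As drawn, from left to right, this step is a 1,3-dipolar cycloaddition of a nitrile ylide to an imine.

How high is this step? And when we write "the barrier" on the board, which number do we mean, given that one saddle point can be quoted in several kinds of energy and at several levels? We need a convention to start from, so let us fix one: what follows is electronic energy at ωB97M-V/def2-TZVP on geometries from B3LYP-D3(BJ)/def2-SVP in the gas phase, with each barrier counted from the separated molecules, wherever nothing else is named. On that footing the step has a barrier of 7.5 kcal/mol at ωB97M-V/def2-TZVP//B3LYP-D3(BJ)/def2-SVP in the gas phase, in electronic energy, above the separated molecules.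

Now let us walk through the kinds of energy, one at a time. Zero-point energy comes next, and with it we write down a barrier of 9.2 kcal/mol at ωB97M-V/def2-TZVP//B3LYP-D3(BJ)/def2-SVP in the gas phase, in electronic energy with zero-point energy, above the separated molecules. The same move can also be followed at the level of the geometries: going from electronic energy to electronic energy with zero-point energy at B3LYP-D3(BJ)/def2-SVP in the gas phase raises the barrier, counted from the separated molecules, by 1.7 kcal/mol. Enthalpy is the next entry on the board, at a barrier of 8.4 kcal/mol at ωB97M-V/def2-TZVP//B3LYP-D3(BJ)/def2-SVP in the gas phase, in enthalpy, above the separated molecules. Seen at the level of the geometries, going from electronic energy to enthalpy at B3LYP-D3(BJ)/def2-SVP in the gas phase moves the barrier, counted from the separated molecules, by 0.9 kcal/mol: the two values count as about the same.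

The free energy of activation is the difference in Gibbs free energy between the saddle point and the starting molecules, the quantity that enters the rate constant of transition state theory. For our step the calculation finds a barrier of 21.7 kcal/mol at ωB97M-V/def2-TZVP//B3LYP-D3(BJ)/def2-SVP in the gas phase, in free energy (harmonic, 1 atm), above the separated molecules. Once again we can write the step as a shift: going from electronic energy to free energy (harmonic, 1 atm) at B3LYP-D3(BJ)/def2-SVP in the gas phase raises the barrier, counted from the separated molecules, by 14.2 kcal/mol.

Two choices inside the free energy remain. Treating the low modes differently, we arrive at a barrier of 21.8 kcal/mol at ωB97M-V/def2-TZVP//B3LYP-D3(BJ)/def2-SVP in the gas phase, in free energy (low modes after Grimme, 1 atm), above the separated molecules. Changing the standard state instead, we have a barrier of 19.8 kcal/mol at ωB97M-V/def2-TZVP//B3LYP-D3(BJ)/def2-SVP in the gas phase, in free energy (harmonic, 1 M), above the separated molecules. With both choices made, the board shows a barrier of 19.9 kcal/mol at ωB97M-V/def2-TZVP//B3LYP-D3(BJ)/def2-SVP in the gas phase, in free energy (low modes after Grimme, 1 M), above the separated molecules.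

Now we keep the structures where they are and change the method. Keeping the structures of the saddle point and of the minima on both sides as B3LYP-D3(BJ)/def2-SVP gave them, the barrier in electronic energy above the separated molecules in the gas phase is 5.7 kcal/mol at B3LYP-D3(BJ)/def2-SVP, 12.8 kcal/mol at B3LYP/6-31G(d), 6.5 kcal/mol at M06-2X/6-311+G(d,p), 6.4 kcal/mol at PBE0-D3(BJ)/def2-TZVP and 7.5 kcal/mol at ωB97M-V/def2-TZVP. Let us take each one against the level that produced the geometries. For the oldest entry on our list, from B3LYP-D3(BJ)/def2-SVP to B3LYP/6-31G(d)//B3LYP-D3(BJ)/def2-SVP the barrier, counted from the separated molecules, rises by 7.1 kcal/mol; both barriers are in electronic energy in the gas phase. Turning to the next entry, from B3LYP-D3(BJ)/def2-SVP to M06-2X/6-311+G(d,p)//B3LYP-D3(BJ)/def2-SVP the barrier, counted from the separated molecules, moves by 0.8 kcal/mol: the two values count as about the same; both barriers are in electronic energy in the gas phase. For the remaining one, from B3LYP-D3(BJ)/def2-SVP to PBE0-D3(BJ)/def2-TZVP//B3LYP-D3(BJ)/def2-SVP the barrier, counted from the separated molecules, moves by 0.7 kcal/mol: the two values count as about the same; both barriers are in electronic energy in the gas phase.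

That leaves the five-membered ring at the end of the path. The step shows a -52.6 kcal/mol reaction energy at B3LYP-D3(BJ)/def2-SVP in the gas phase, in electronic energy, between the minima at the two ends of the path. The calculation finds a -57.9 kcal/mol reaction energy at ωB97M-V/def2-TZVP//B3LYP-D3(BJ)/def2-SVP in the gas phase, in electronic energy, between the minima at the two ends of the path.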